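I start with what is drawn. One partner is `[O-:5][N+:9]#[C:2]C(F)(F)F`: a trifluoromethyl group on C2, then N9 with a formal positive charge, then O5 with a formal negative charge. The other is `O=C1C=CC(=O)[C:7](Br)=[CH:3]1`, a six-membered ring with two carbonyl groups. C7 bears the bromine and sits next to one carbonyl carbon. C3 bears a hydrogen and sits next to the other carbonyl carbon. The product is `O=C1C=CC(=O)[C@:7]2(Br)[C:2](C(F)(F)F)=[N:9][O:5][C@H:3]12`. I read off the changes. C2-C7 forms. O5-C3 forms. C7-C3 drops to a single bond, and C2-N9 drops to a double bond. The reacting atoms close a ring of five atoms.

Before any number, an estimate. The forecaster reasoned that both partners lack electrons, so that neither orbital pairing would be especially good. It reasoned that the bromine on C7 would press against the incoming C2. The forecaster thought that the double bond would give up its conjugation with the carbonyl groups, and it expected this to add to the climb. For the reaction energy, the forecaster argued that trading pi bonds for sigma bonds should release energy. It expected the lost conjugation and the new quaternary carbon to take some of that back.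

Now I need an energy, and I fix the convention: what follows is electronic energy at ωB97M-V/def2-TZVP on geometries from B3LYP-D3(BJ)/def2-SVP in the gas phase wherever nothing else is named, with each barrier counted from the separated molecules. For this saddle point I get a barrier in electronic energy above the separated molecules at ωB97M-V/def2-TZVP//B3LYP-D3(BJ)/def2-SVP in the gas phase that comes to 13.8 kcal/mol. On that height, the blind forecast of 14.0 kcal/mol for the barrier in electronic energy above the separated molecules at ωB97M-V/def2-TZVP//B3LYP-D3(BJ)/def2-SVP in the gas phase lies 0.2 kcal/mol over the calculated value and counts as a hit. The other side of the step has a reaction energy in electronic energy between the separate, relaxed molecules of the two sides at ωB97M-V/def2-TZVP//B3LYP-D3(BJ)/def2-SVP in the gas phase that comes to -41.9 kcal/mol. The blind forecast of -40.0 kcal/mol for the reaction energy in electronic energy between the separate, relaxed molecules of the two sides at ωB97M-V/def2-TZVP//B3LYP-D3(BJ)/def2-SVP in the gas phase lies 1.9 kcal/mol over the calculated value and counts as a hit.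

Next, the kind of energy. Zero-point energy is the vibrational energy that a molecule keeps even in its lowest state. I add it: going from electronic energy to electronic energy with zero-point energy at B3LYP-D3(BJ)/def2-SVP in the gas phase moves the barrier, counted from the separated molecules, by 0.3 kcal/mol, which counts as about the same. Enthalpy comes next: going from electronic energy to enthalpy at B3LYP-D3(BJ)/def2-SVP in the gas phase moves the barrier, counted from the separated molecules, by 0.0 kcal/mol, which counts as about the same. Then free energy: going from electronic energy to free energy (harmonic, 1 atm) at B3LYP-D3(BJ)/def2-SVP in the gas phase raises the barrier, counted from the separated molecules, by 15.1 kcal/mol. With the other treatment of low modes, going from electronic energy to free energy (low modes after Grimme, 1 atm) at B3LYP-D3(BJ)/def2-SVP in the gas phase raises the barrier, counted from the separated molecules, by 15.1 kcal/mol. I change the standard state and find a barrier in free energy (harmonic, 1 M) above the separated molecules at ωB97M-V/def2-TZVP//B3LYP-D3(BJ)/def2-SVP in the gas phase that comes to 27.0 kcal/mol.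

Same geometries, other levels: the barrier in electronic energy above the separated molecules in the gas phase, always with the saddle point and the minima on both sides as optimised at B3LYP-D3(BJ)/def2-SVP, comes to 9.2 kcal/mol at B3LYP-D3(BJ)/def2-SVP, 7.3 kcal/mol at B3LYP-D3(BJ)/6-31G(d), 12.4 kcal/mol at M06-2X/6-31G(d) and 13.8 kcal/mol at ωB97M-V/def2-TZVP. One step away from the geometry's own level, set against B3LYP-D3(BJ)/def2-SVP, B3LYP-D3(BJ)/6-31G(d)//B3LYP-D3(BJ)/def2-SVP lowers the barrier, counted from the separated molecules, by 1.9 kcal/mol, both in electronic energy in the gas phase. For the other functional, set against B3LYP-D3(BJ)/def2-SVP, M06-2X/6-31G(d)//B3LYP-D3(BJ)/def2-SVP raises the barrier, counted from the separated molecules, by 3.2 kcal/mol, both in electronic energy in the gas phase.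

Solvent models close the list. In toluene, going from the gas phase to the SMD (solvation model based on density) continuum model of toluene at B3LYP-D3(BJ)/def2-SVP, in electronic energy, raises the barrier, counted from the separated molecules, by 1.7 kcal/mol. In acetonitrile, going from the gas phase to the SMD (solvation model based on density) continuum model of acetonitrile at B3LYP-D3(BJ)/def2-SVP, in electronic energy, raises the barrier, counted from the separated molecules, by 1.1 kcal/mol.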